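`C[C@@H]1[N:9](C)[C@@H:10]1[C:11]#N`
`CN1[C@H:10]([C:11]#[N:8])[C@@H:6]1[CH3:1]`
`C[C@@H]1[N:9]([CH3:7])[C@@H:10]1C#N`

The reactant `C[C@H]1[C@@H](C#N)N1C` is a three-membered ring made of the nitrogen N9 and the carbons C6 and C10. N9 bears a methyl group, whose carbon is C7. C6 bears a methyl group, whose carbon is C1, and the hydrogen H6. C10 bears the hydrogen H10 and a cyano group made of C11 and N8. Seven channels are told from this one structure. In channel 1, C10-C11 breaks and C10-N8 forms, which gives the isocyanide `[C-:11]#[N+:8][C@@H:10]1[C@H](C)N1C`. In channel 4, C6-C10 breaks, C1-H1 breaks and N8-H1 forms; the reacting atoms form a ring of six atoms, and the product is the open chain `[CH2:1]=[CH:6]N(C)[CH:10]=[C:11]=[NH:8]`. In channel 7, C10-C11 breaks and C11-N9 forms, with formal charges on N9 and C10 in `C[C@H]1[CH-:10][N+:9]1(C)[C:11]#N`. In channel 3, C6-H6 breaks and N9-H6 forms, with formal charges on N9 and C6 in `C[C-:6]1[C@@H](C#N)[NH+:9]1C`. In channel 6, C7-H7 breaks, C6-H6 breaks and H6-H7 forms. Channel 5 does the same at the other ring carbon: C7-H7 breaks, C10-H10 breaks and H10-H7 forms. In channel 2, C6-C10 breaks, C1-H1 breaks, C6-H1 forms and C1-N8 forms, which gives the six-membered ring `CN1C=C=NCC1`.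

The forecaster reasoned that opening the ring between its two carbons should be the cheapest large motion available. It expected channel 4 to have the smallest barrier, since the hydrogen shift to the nitrile nitrogen would accompany that opening. Channel 1 should come second, the forecaster argued, as a demanding but reachable three-centre shift helped by the neighbouring nitrogen lone pair. The forecaster thought that channel 3 would give a poor product with a carbanion beside a charged nitrogen, but that only two atoms would have to move. Channel 7 was expected above it, as a heavier shift to a similar product. The forecaster judged that channel 2 would need a contorted transition state and should come next. The two losses of dihydrogen were expected to have the largest barriers. The forecaster reasoned that the cyano group on C10 would help channel 5 slightly, so that channel 6 would come last.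

For the energies, what follows is electronic energy at ωB97X-D3/def2-TZVP in the gas phase wherever nothing else is named, with each barrier counted from the reactant as the data set optimised it. The energies at ωB97X-D3/def2-TZVP are those of the data set of Grambow, Pattanaik and Green; the set checked for each saddle point that the motion of the imaginary mode fits the bonds that change and reports no path followed down from any of them; bond orders, charges and any energy named at B3LYP-D3(BJ)/def2-SVP are ours, on the data set's geometries. On the ranking of the seven barriers, the blind forecast that the barriers would rise in the order channel 4, channel 1, channel 3, channel 7, channel 2, channel 5 and channel 6 does not hold: in rising order of the barrier in electronic energy at ωB97X-D3/def2-TZVP in the gas phase (above the reactant as the data set optimised it): channel 1, 60.9 kcal/mol, and channel 4, 61.6 kcal/mol, about the same; channel 3, 80.2 kcal/mol; channel 7, 81.7 kcal/mol; channel 5, 88.4 kcal/mol; channel 6, 91.8 kcal/mol; channel 2, 93.5 kcal/mol. For the first two channels told, the barrier in electronic energy at ωB97X-D3/def2-TZVP in the gas phase (above the reactant as the data set optimised it) of channel 4 and that of channel 1 lie 0.7 kcal/mol apart, which counts as about the same. No winner is named among these channels: the data set holds further channels from this reactant that are not told here. The whole series spans a range of 32.6 kcal/mol between the smallest and the largest value of the barrier in electronic energy at ωB97X-D3/def2-TZVP in the gas phase (above the reactant as the data set optimised it) in the series. The product sides stand as follows: in rising order of the reaction energy in electronic energy at ωB97X-D3/def2-TZVP in the gas phase (between the two sides as the data set optimised them): channel 1, 19.8 kcal/mol; channel 4, 21.5 kcal/mol; channel 2, 38.1 kcal/mol; channel 3, 52.3 kcal/mol; channel 7, 69.7 kcal/mol; channel 5, 72.2 kcal/mol; channel 6, 79.9 kcal/mol.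

How far have the bonds come at each saddle point? Here bond orders are Wiberg bond orders in the IAO basis, at B3LYP-D3(BJ)/def2-SVP on the data set's geometries. In channel 1, C10-N8 stands at 37% of its change in bond order at the transition state of channel 1, and C10-C11 stands at 45% of its change in bond order; the transition state of channel 1 is central. In channel 4, the three forming and breaking bonds have made 64% of their change in bond order on average at the transition state of channel 4, and the transition state of channel 4 is late. In channel 7, at the transition state of channel 7, C11-N9 is further along than C10-C11, and the transition state of channel 7 is late. In channel 3, the two forming and breaking bonds have made 55% of their change in bond order on average at the transition state of channel 3. For the dihydrogen losses, H6-H7, C7-H7 and C6-H6 are about equally far along at the transition state of channel 6, and the three forming and breaking bonds have made 71% of their change in bond order on average at the transition state of channel 5. Channel 2 has four bonds to compare: C6-C10 stands at 78% of its change in bond order at the transition state of channel 2, and C1-N8 stands at 24% of its change in bond order. The evenness of the bond changes is set side by side for all seven channels: in rising order of the synchronicity at the transition state: channel 2, 0.80; channel 7, 0.86, and channel 1, 0.89, about the same; channel 3, 0.98, and channel 4, 0.98, and channel 5, 0.98, and channel 6, 0.98, about the same.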